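Diazoethane, `C[CH:9]=[N+:8]=[N-:5]`, is a chain of three atoms: C9 carries a methyl group and one hydrogen, N8 in the middle bears the formal positive charge, and N5 at the end of the chain bears the formal negative charge. Its partner, `COC(=O)[CH:2]=[C:3](C)C`, has a carbon-carbon double bond between C2 and C3. C2 carries the ester group and one hydrogen, while C3 carries two methyl groups and no hydrogen. Both reactants are uncharged overall, the diazo unit through its two opposite formal charges. The reaction as drawn is `C[CH:9]=[N+:8]=[N-:5].COC(=O)[CH:2]=[C:3](C)C>>COC(=O)[C@@H:2]1[C@H:9](C)[N:8]=[N:5][C:3]1(C)C`.

The chain offers two ends, C9 and N5, and the double bond offers two carbons, C2 and C3, so two pairings of ends and carbons can be written. The drawn product takes the pairing of C9 with C2 and of N5 with C3. The carbon with the ester group thus ends up bonded to the carbon with the single methyl group, and the carbon with two methyl groups ends up bonded to nitrogen. C9-C2 forms and N5-C3 forms in the same step. The product is a ring of five atoms, running C2, C9, N8, N5, C3 and back to C2. Within this ring the two nitrogens stand side by side, joined by a double bond, and both formal charges are gone. C2 and C9 are stereocentres as drawn, each with one hydrogen, whereas C3, with its two identical methyl groups, is none. At the transition state the ester's carbonyl group is s-cis to the C2-C3 double bond, and the reacting atoms form a ring of five atoms. The question now is how high this saddle point stands.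

No structure was relaxed in a solvent: each number there rests on single points at the gas-phase geometries and is set against the gas phase; energies are electronic, at B3LYP-D3(BJ)/def2-SVP, the barrier counted from the complex of the two partners; 0.5 kcal/mol or less counts as about the same. The calculation finds a barrier of 16.0 kcal/mol in the gas phase for the saddle point that joins C9 to C2 and N5 to C3. For acetonitrile, the conductor-like model lowers the barrier by 0.5 kcal/mol; SMD lowers it by 0.5 kcal/mol: both count as about the same as in the gas phase. For toluene, the conductor-like model lowers the barrier by 0.3 kcal/mol; SMD lowers it by 0.1 kcal/mol: both count as about the same as in the gas phase. Acetonitrile and toluene leave the barrier about where the other does, 0.2 kcal/mol apart, both in the conductor-like model. Charges are IAO charges. The labelled atoms are C9, N8 and N5 of the diazo unit and C2 and C3 of the ester's double bond; at them C9-C2 and N5-C3 form, and C9-N8 and C2-C3 each drop to a single bond. At the transition state the labelled atoms bear 0.37 e less charge, signs aside, than at the reactant end of the path. In every 100 steps computed alike whose labelled atoms bear over 0.10 e less charge, signs aside, at the transition state, acetonitrile in the conductor-like model lowers the barrier in 31, raises it in 34 and leaves it about the same in 35: this step belongs to the 35 with about the same barrier; in SMD acetonitrile leaves this step's barrier about the same.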